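Look first at what is drawn. In `Brc1ccc([C:5]([CH:3]=[C:8]=[O:6])=[O:4])cc1` the acyl carbon C5 carries the bromophenyl ring and the acyl oxygen O4. Next to C5 stands C3, with one hydrogen, and C3 is joined to the ketene carbon C8, which carries O6 by a double bond. The second molecule is `C[C:7]#[CH:9]`: C7 carries the methyl group, C9 carries a hydrogen, and a triple bond joins them. What can these two do? O4 and C8 can each take one carbon of the alkyne, and you have two different carbons to place.

That gives you a fork. On the substituted carbon at acyl oxygen path, O4-C7 forms and C8-C9 forms: `Brc1ccc([C:5]([CH:3]=[C:8]=[O:6])=[O:4])cc1.C[C:7]#[CH:9]>>C[c:7]1[o:4][c:5](-c2ccc(Br)cc2)[cH:3][c:8](=[O:6])[cH:9]1`. On the substituted carbon at ketene carbon path the pairing is swapped, and the new bonds are O4-C9 and C8-C7: `Brc1ccc([C:5]([CH:3]=[C:8]=[O:6])=[O:4])cc1.C[C:7]#[CH:9]>>C[c:7]1[c:8](=[O:6])[cH:3][c:5](-c2ccc(Br)cc2)[o:4][cH:9]1`. Either way the product holds a six-membered ring with one ring oxygen, `Cc1cc(=O)cc(-c2ccc(Br)cc2)o1` in the one case and `Cc1coc(-c2ccc(Br)cc2)cc1=O` in the other. The methyl group stands next to the ring oxygen in the first and next to the ring carbonyl in the second.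

Which pairing would you bet on from the structures alone? The forecaster reasoned that C8 would be the strongly electrophilic end. It reasoned that O4 would be the nucleophilic end. The forecaster thought that the alkyne would give electrons to C8 and that positive charge would build on the carbon that does not bond to C8. The forecaster thought that the methyl group would stabilise such a charge on C7, so C9 should go to C8 and C7 to O4. The forecaster argued that the opposite pairing would work against this polarisation. The forecaster expected that the substituted carbon at acyl oxygen path would have the lower barrier. It also guessed a size for the gap between the two barriers.

The level is ωB97M-V/def2-TZVP//B3LYP-D3(BJ)/def2-SVP in the gas phase and the energies are given in electronic energy, unless something else is named; a barrier is counted from the separated molecules. The blind forecast that the substituted carbon at acyl oxygen path would have the lower barrier holds: the barrier in electronic energy above the separated molecules at ωB97M-V/def2-TZVP//B3LYP-D3(BJ)/def2-SVP in the gas phase on the substituted carbon at acyl oxygen path, 19.6 kcal/mol, is lower than that on the substituted carbon at ketene carbon path, 24.5 kcal/mol. As for the size of the gap, the blind forecast of 4.0 kcal/mol for the gap by which the substituted carbon at acyl oxygen path would lie below the other, both barriers taken in electronic energy above the separated molecules at ωB97M-V/def2-TZVP//B3LYP-D3(BJ)/def2-SVP in the gas phase, came out 0.9 kcal/mol too small, which counts as a hit.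

Where does that leave the fork? In the calculation, the barrier in electronic energy above the separated molecules at ωB97M-V/def2-TZVP//B3LYP-D3(BJ)/def2-SVP in the gas phase of the substituted carbon at ketene carbon path lies 4.9 kcal/mol above that of the substituted carbon at acyl oxygen path, and the substituted carbon at acyl oxygen path is favoured over the substituted carbon at ketene carbon path, of the paths computed.

Now go to the saddle points themselves. How far have the new bonds come at each one? The bond orders are of Wiberg's kind, in the IAO basis and the charges are IAO charges, at B3LYP-D3(BJ)/def2-SVP. The transition state is early in both paths. Take the substituted carbon at acyl oxygen path: O4-C7 stands at 11% of its change in bond order at the transition state of the substituted carbon at acyl oxygen path, and C8-C9 stands at 37% of its change in bond order. At the transition state of the substituted carbon at acyl oxygen path, C8-C9 is further along than O4-C7. Turn then to the substituted carbon at ketene carbon path, where O4-C9 stands at 17% of its change in bond order at the transition state of the substituted carbon at ketene carbon path, and C8-C7 stands at 32% of its change in bond order.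

What do the charges add? Begin with the two atoms of the alkyne. The computed structure carries 0.16 e on C7 at the transition state of the substituted carbon at acyl oxygen path and -0.26 e on C9. Across the fork, the same pair of alkyne carbons carries -0.07 e on C7 at the transition state of the substituted carbon at ketene carbon path and -0.06 e on C9. Next come the two atoms that receive the alkyne. At the acyl oxygen, the charge on O4 at the transition state of the substituted carbon at acyl oxygen path, -0.48 e, is more negative than that at the transition state of the substituted carbon at ketene carbon path, -0.45 e. At the ketene carbon, the charge on C8 at the transition state of the substituted carbon at acyl oxygen path, 0.42 e, and that at the transition state of the substituted carbon at ketene carbon path, 0.42 e, are about the same.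

And the two products? The reaction energy in electronic energy between the separate, relaxed molecules of the two sides at ωB97M-V/def2-TZVP//B3LYP-D3(BJ)/def2-SVP in the gas phase on the substituted carbon at ketene carbon path, -55.4 kcal/mol, is higher than that on the substituted carbon at acyl oxygen path, -57.3 kcal/mol.

One further pair of barriers remains for you to read, taken at the level of the geometries. Here the barrier in electronic energy above the separated molecules at B3LYP-D3(BJ)/def2-SVP in the gas phase on the substituted carbon at ketene carbon path, 16.3 kcal/mol, is higher than that on the substituted carbon at acyl oxygen path, 12.0 kcal/mol.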